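`O=[c:4]1[o:5][c:8](-c2ccc(-c3ccccc3F)o2)[n:3][s:2]1`

Look at the ring as drawn, and you find a carbonyl group at C4, with O5 and S2 as its ring neighbours. C8 sits between O5 and N3 and carries a furan ring, and that furan ring bears a fluorophenyl group. N3 is joined to S2. The ring as drawn has five atoms. Notice that O5 is bonded to both C4 and C8, while C4 is also bonded to S2. Here is the step: `O=[c:4]1[o:5][c:8](-c2ccc(-c3ccccc3F)o2)[n:3][s:2]1>>O=[C:4]=[O:5].Fc1ccccc1-c1ccc([C:8]#[N+:3][S-:2])o1`. The step drawn here, read from left to right, is a loss of carbon dioxide from a 1,3,4-oxathiazol-2-one to a nitrile sulfide. Now read the change off the drawing. Two bonds break, C8-O5 and S2-C4, and C4-O5 rises to a double bond. On the right you find carbon dioxide and a second fragment in which C8, N3 and S2 stay joined. As drawn, C8 and N3 share a triple bond there, N3 carries a positive charge and S2 a negative one.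

What would you expect from the structures alone? A blind forecast went like this. The forecaster reasoned that no atoms migrated here, so it expected a single concerted transition state and no intermediate. The forecaster reasoned that S2-C4 was the weaker bond of the two. It thought that the ring oxygen would donate into the carbon-nitrogen bond and stiffen C8-O5. S2-C4 should therefore lengthen first, and C8-O5 should lag behind. The forecaster thought the nitrile sulfide a high-energy dipole, so it judged that the transition state should be central. It reasoned that losing carbon dioxide would demand heating, and it judged the height of the barrier from that.

Now follow the path itself, one point at a time, and keep your eye on the two breaking bonds. The level is B3LYP-D3(BJ)/def2-SVP in the gas phase and the energies are given in electronic energy, unless something else is named; a barrier is counted from the minimum at the reactant end of the path. By bond order is meant the Wiberg bond order in the IAO basis, by charge the IAO charge. Watch C8-O5 and S2-C4: 1% into the stretch of the path in which the bonds change, the electronic energy at B3LYP-D3(BJ)/def2-SVP in the gas phase stands at 6.3 kcal/mol above the minimum at the reactant end of the path; C8-O5 is 1.44 Å long (bond order 0.97), S2-C4 is 1.85 Å long (0.98).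

Where does the transition state lie? The transition state lies at 50% of the stretch of the path in which the bonds change. The blind forecast that the transition state would be central does not hold: judged by how far the bond changes have come at the transition state, 62% on average (under 40% early, over 60% late), the transition state is late; the per cent of the stretch says where it lies on the way, which is another measure.

How high does it stand? The calculation puts the climb at a barrier in electronic energy above the minimum at the reactant end of the path at ωB97M-V/def2-TZVP//B3LYP-D3(BJ)/def2-SVP in the gas phase that comes to 43.4 kcal/mol. Beside that stands a barrier in electronic energy above the minimum at the reactant end of the path at B3LYP-D3(BJ)/def2-SVP in the gas phase that comes to 35.1 kcal/mol. The blind forecast of 33.0 kcal/mol for the barrier in electronic energy above the minimum at the reactant end of the path at B3LYP-D3(BJ)/def2-SVP in the gas phase lies 2.1 kcal/mol under the calculated value.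

Do the two bonds change together or one after the other? The blind forecast that S2-C4 would change before C8-O5 along the path does not hold: along the path C8-O5 changes before S2-C4. In numbers, C8-O5 is half changed at 34% of the stretch of the path in which the bonds change, and S2-C4 is half changed at 49% of that stretch. The blind forecast that the path would run in one stage holds: along the path the bonds change in one stage.

Now look once more at C8-O5 and S2-C4: 76% into the stretch of the path in which the bonds change, the electronic energy at B3LYP-D3(BJ)/def2-SVP in the gas phase stands at 28.2 kcal/mol above the minimum at the reactant end of the path; C8-O5 is 2.29 Å long (bond order 0.06), S2-C4 is 2.47 Å long (0.24). The point at 76% of that stretch is not the path's end: its energy stands 20.5 kcal/mol above the minimum at the product end of the path. The step as a whole comes with a reaction energy in electronic energy between the minima at the two ends of the path at B3LYP-D3(BJ)/def2-SVP in the gas phase that comes to 7.7 kcal/mol. With the geometries unchanged, a better level, ωB97M-V/def2-TZVP, gives this step a reaction energy of +17.9 kcal/mol.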